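I have two calculations of the barrier for this one step: how far apart are they, and what do I allow for on a next step of its class?

Let us begin with the reaction as drawn, and with the groups that sit on its reacting atoms: `C[C:3](=[O:10])[C:6](C(F)(F)F)=[C:4]=[O:2].C[C:5](C(F)(F)F)=[O:7]>>C[C:3]1=[C:6](C(F)(F)F)[C:4](=[O:2])[O:7][C@:5](C)(C(F)(F)F)[O:10]1`.

As drawn, from left to right, this step is a [4+2] cycloaddition of an alpha-oxoketene with a carbonyl compound to a 1,3-dioxin-4-one.

Take the ketene `C[C:3](=[O:10])[C:6](=[C:4]=[O:2])C(F)(F)F` one atom at a time. Its reacting atoms form a chain of four: O10, C3, C6 and C4. C3 is a ketone carbon, which bears a methyl group and is double-bonded to O10. Its neighbour C6 bears a trifluoromethyl group and is double-bonded to C4. C4 carries no substituent of its own and is double-bonded to O2, and these atoms make up the ketene unit.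

The other molecule, `C[C:5](=[O:7])C(F)(F)F`, is a ketone. It brings two reacting atoms, C5 and O7, joined by a double bond. C5 carries one methyl group and one trifluoromethyl group.

Now count the changes. Two bonds form, each joining one molecule to the other: O10-C5 and C4-O7. Within the former ketene, C3-C6 rises to a double bond. O10-C3 drops to a single bond. C6-C4 drops to a single bond. In the ketone, C5-O7 drops to a single bond. O2 is drawn doubly bonded to C4 on both sides of the arrow.

Nothing leaves, so `C[C:3]1=[C:6](C(F)(F)F)[C:4](=[O:2])[O:7][C@:5](C)(C(F)(F)F)[O:10]1` holds every atom of both molecules. New in it is a six-membered ring of O10, C3, C6, C4, O7 and C5. C5 now bears the two ring oxygens O7 and O10 beside its methyl and trifluoromethyl groups, and it is drawn as a stereocentre.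

The geometries come from B3LYP-D3(BJ)/def2-SVP; the barriers, electronic energies in the gas phase, count from the complex of the two partners.

Counted from the separated molecules this step's barrier at M06-2X/def2-TZVP is 5.8 kcal/mol: the two first bind to a complex 6.2 kcal/mol below them, and it is from that complex that the climb to the saddle point starts; so the barriers here count from it.

Between M06-2X/def2-TZVP and ωB97M-V/def2-TZVP this step's barrier moves by -1.3 kcal/mol: from 12.0 kcal/mol to 10.7 kcal/mol.

The class's own record, 248 steps computed alike: a median move of -1.1 kcal/mol, eight of ten from -1.5 kcal/mol to -0.7 kcal/mol: this step lies inside that span.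

A next step of this class computed alike: its barrier at M06-2X/def2-TZVP plus the class's median, give or take 0.4 kcal/mol, is what to expect at ωB97M-V/def2-TZVP: it held in eight of ten or more of these steps.

For this step too the sum came within the allowance: 10.9 kcal/mol, 0.2 kcal/mol from its barrier at ωB97M-V/def2-TZVP; taken as it is, the barrier at M06-2X/def2-TZVP misses that at ωB97M-V/def2-TZVP by 1.3 kcal/mol; this step is itself among the 248 steps counted.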